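I begin with the groups on the reacting atoms. In `c1ccc([C:6]#[N+:3][S-:9])cc1` a phenyl ring sits on C6, C6 is joined to N3, and N3 carries S9. The formal charges are plus on N3 and minus on S9. In `CC(=O)OCC[C:2]#[CH:7]` C7 is the terminal alkyne carbon and bears one hydrogen. C2 is its partner in the triple bond and bears a two-carbon chain that ends in the ester group.

Now the product, `CC(=O)OCC[c:2]1[s:9][n:3][c:6](-c2ccccc2)[cH:7]1`. Its ring has five members: one sulfur, one nitrogen and three carbons. I read the connections off it. The phenyl ring is still on C6, the chain is still on C2, and the hydrogen is still on C7. C6 is now bonded to C7, and S9 to C2. So C6-C7 forms and S9-C2 forms, and I have the two new bonds.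

The step drawn here, read from left to right, is a 1,3-dipolar cycloaddition of a nitrile sulfide to an alkyne.

The saddle point and the minima on both sides were optimised at B3LYP-D3(BJ)/def2-SVP. Every other level is a single point on those geometries. How high is the barrier at the level that found them? What do the two remaining levels give for this same saddle point? How far does each stand from the geometry's own level?

The setting, unless another is named: electronic energy, B3LYP-D3(BJ)/def2-SVP, the gas phase, with a barrier measured from the separated molecules.

I take the geometry's own level now, and the calculation finds a 5.4 kcal/mol barrier at B3LYP-D3(BJ)/def2-SVP in the gas phase, in electronic energy, above the separated molecules. I commit to that figure as my reference. Next for this saddle point comes a 17.6 kcal/mol barrier at B3LYP/6-31G(d)//B3LYP-D3(BJ)/def2-SVP in the gas phase, in electronic energy, above the separated molecules. The remaining single point yields a 9.1 kcal/mol barrier at PBE0-D3(BJ)/def2-TZVP//B3LYP-D3(BJ)/def2-SVP in the gas phase, in electronic energy, above the separated molecules.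

I turn to the two ends of the path. Where does the product side lie against the starting pair? I keep the same order of levels. The first entry for the step is a -81.6 kcal/mol reaction energy at B3LYP-D3(BJ)/def2-SVP in the gas phase, in electronic energy, between the separate, relaxed molecules of the two sides. Then comes a -72.3 kcal/mol reaction energy at B3LYP/6-31G(d)//B3LYP-D3(BJ)/def2-SVP in the gas phase, in electronic energy, between the separate, relaxed molecules of the two sides. The third entry is a -89.5 kcal/mol reaction energy at PBE0-D3(BJ)/def2-TZVP//B3LYP-D3(BJ)/def2-SVP in the gas phase, in electronic energy, between the separate, relaxed molecules of the two sides.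

I go back to the saddle point for the shifts, level by level. Set against B3LYP-D3(BJ)/def2-SVP, B3LYP/6-31G(d)//B3LYP-D3(BJ)/def2-SVP raises the barrier, counted from the separated molecules, by 12.2 kcal/mol; both barriers are in electronic energy in the gas phase. One level remains. Set against B3LYP-D3(BJ)/def2-SVP, PBE0-D3(BJ)/def2-TZVP//B3LYP-D3(BJ)/def2-SVP raises the barrier, counted from the separated molecules, by 3.7 kcal/mol; both barriers are in electronic energy in the gas phase.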